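What happens to this diazo ester on its own, how high is the barrier, and does that number stay the same from one setting to the next?

Let us start with what the drawing shows: `COC(=O)[C:1](/[CH:8]=[CH:3]/C1CCC1)=[N+:7]=[N-:5]>>COC(=O)[C:1]1=[CH:8][C@@H:3](C2CCC2)[N:5]=[N:7]1`. C1 carries the methyl ester group and is bonded to two further atoms, the diazo nitrogen N7 and the vinyl carbon C8. N7 bears the formal plus charge, and N5, at the end of the diazo unit, bears the formal minus charge. C8 carries one hydrogen and is double-bonded to C3. C3 carries one hydrogen and the cyclobutyl group, a four-membered ring of carbons. So the reacting part is a chain of five atoms, running C3, C8, C1, N7, N5, with the ester group on its middle atom and the cyclobutyl group on one of its ends.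

Now look at those two ends, C3 and N5. Link them and a five-membered ring closes, holding all five atoms of the chain. Nothing leaves and nothing enters, so reactant and product are isomers. The drawn product tells us the rest. C3-N5 forms as the one new bond. C3-C8 and C1-N7 drop to single bonds, and C8-C1 rises to a double bond. N5 and N7 stand double-bonded in the ring, and both formal charges are gone. C3 is now the one saturated ring atom, bearing hydrogen, the cyclobutyl group, C8 and N5, and the product is drawn with one configuration at this stereocentre. The ester group stays on C1 and the cyclobutyl group stays on C3, both outside the ring.

The drawing gives us the two ends of the step, and the height of the pass between them is a matter for the calculation.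

Each number in a solvent rests on single points at the gas-phase geometries, in electronic energy at B3LYP-D3(BJ)/def2-SVP, and is set against the gas phase; the barrier is counted from the minimum at the reactant end of the path; up to 0.5 kcal/mol counts as about the same.

For the closure of the ring, the calculation arrives at a barrier of 28.3 kcal/mol in the gas phase.

Acetonitrile lowers the barrier by 1.0 kcal/mol in the conductor-like model and lowers it by 1.6 kcal/mol in SMD.

Toluene lowers the barrier by 0.5 kcal/mol in the conductor-like model and lowers it by 0.8 kcal/mol in SMD: the first counts as about the same as in the gas phase.

Between the two solvents in the conductor-like model the barrier differs by 0.5 kcal/mol, which counts as about the same.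

Charges are IAO charges.

The labelled atoms are the five ring atoms of the product as drawn, C1, C8, C3, N5 and N7, and at them C3-N5 forms, C3-C8 and C1-N7 drop to single bonds and C8-C1 rises to a double bond, while N7-N5 is drawn as a double bond on both sides.

At the transition state the labelled atoms bear 0.30 e less charge, signs aside, than at the reactant end of the path.

Take 100 steps computed alike whose labelled atoms bear over 0.10 e less charge, signs aside, at the transition state: acetonitrile in the conductor-like model lowers the barrier in 31 of them, leaves it about the same in 35 and raises it in 34; this step is among the 31 with the lower barrier; in SMD acetonitrile lowers this step's barrier.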